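Let us start with what we can read off the board. Here is `Fc1cccc([C:5]#[N+:9][O-:4])c1`, a nitrile oxide with a fluorophenyl ring on C5 and with O4 at the other end, joined through N9. Beside it we write the alkyne `C[C:1]#[C:8]Br`, which has a methyl group on C1 and a bromine on C8. Our second member keeps all of this and puts a trifluoromethyl group on C8 in place of the bromine, giving `C[C:1]#[C:8]C(F)(F)F`. We can now draw the whole reaction of the bromo member: `Fc1cccc([C:5]#[N+:9][O-:4])c1.C[C:1]#[C:8]Br>>C[c:1]1[c:5](-c2cccc(F)c2)[n:9][o:4][c:8]1Br`. Two bonds form, C5-C1 and O4-C8, and a ring of five atoms closes. The group we have changed sits directly on C8, an atom that gains a bond.

What might we look for from these drawings alone? The forecaster reasoned that the filled orbitals of the dipole would meet the empty orbital of the alkyne. It argued that an electron-poor alkyne should react faster. The trifluoromethyl group should pull that empty orbital down strongly. Bromine should withdraw more weakly, with its lone pairs pushing some density back. The forecaster expected the trifluoromethyl alkyne to have the lower barrier and put a definite margin on the gap.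

For the numbers, the level is ωB97M-V/def2-TZVP//B3LYP-D3(BJ)/def2-SVP in the gas phase, the energies are given in electronic energy and a barrier is counted from the separated molecules, unless something else is named. The blind forecast that the trifluoromethyl member would have the lower barrier holds: the barrier in electronic energy above the separated molecules at ωB97M-V/def2-TZVP//B3LYP-D3(BJ)/def2-SVP in the gas phase for the bromo member, 17.9 kcal/mol, is higher than that for the trifluoromethyl member, 15.5 kcal/mol. On the size of the gap, the blind forecast of 2.0 kcal/mol for the gap by which the trifluoromethyl member would lie below the other, both barriers taken in electronic energy above the separated molecules at ωB97M-V/def2-TZVP//B3LYP-D3(BJ)/def2-SVP in the gas phase, came out 0.4 kcal/mol too small, which counts as a hit. Going from the bromo member to the trifluoromethyl member, the barrier in electronic energy above the separated molecules at ωB97M-V/def2-TZVP//B3LYP-D3(BJ)/def2-SVP in the gas phase of the trifluoromethyl member lies 2.4 kcal/mol below that of the bromo member.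

Now we put the two saddle points side by side. By bond order is meant the Wiberg bond order in the IAO basis, by charge the IAO charge, at B3LYP-D3(BJ)/def2-SVP. The bond to ask about next is O4-C8, which closes on the carbon carrying the changed group. Here O4-C8 at the transition state of the bromo member, 2.30 Å, is longer than that bond at the transition state of the trifluoromethyl member, 2.23 Å. Now we turn to C5-C1, the other new bond. The two members are about the same in the C5-C1 distance, the charge on C5 and the charge on O4, all at the transition state. What about the balance between the two new bonds within each member? For one, C5-C1 and O4-C8 are about equally far along at the transition state of the bromo member, and for the other, C5-C1 and O4-C8 are about equally far along at the transition state of the trifluoromethyl member. As for the place of the saddle point on the path, the transition state is early in both members. Where does each step end? The reaction energy in electronic energy between the separate, relaxed molecules of the two sides at ωB97M-V/def2-TZVP//B3LYP-D3(BJ)/def2-SVP in the gas phase for the bromo member, -85.3 kcal/mol, is lower than that for the trifluoromethyl member, -81.4 kcal/mol.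

Let us finish on the two carbons of the triple bond, beginning with the one that carries the changed group. At this carbon, the charge on C8 at the transition state of the bromo member, -0.17 e, is more negative than that at the transition state of the trifluoromethyl member, -0.09 e. At its neighbour, the charge on C1 at the transition state of the bromo member, -0.07 e, is more negative than that at the transition state of the trifluoromethyl member, -0.02 e. Does the charge on C1 at the transition state go along with the barrier here?

In this pair the lower barrier in electronic energy above the separated molecules at ωB97M-V/def2-TZVP//B3LYP-D3(BJ)/def2-SVP in the gas phase goes with the less negative charge on C1 at the transition state.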